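`[cH:6]1[c:4]([c:7]([CH3:5])ccc1)-[c:10]1[c:3](c(n(Cc2ccccc2)c[cH:8]1)=O)[C:2](OC)=O`

A methyl ester sits on the pyridone ring and a methyl group on the benzene ring, each at an atom adjacent to the bond C10-C4 in `[cH:6]1[c:4]([c:7]([CH3:5])ccc1)-[c:10]1[c:3](c(n(Cc2ccccc2)c[cH:8]1)=O)[C:2](OC)=O`. The pyridone ring also carries a benzyl group on its nitrogen, which lies opposite C10 across the ring, and its carbonyl carbon is bonded to C3, beside the ester. Around C10-C4, C8 bears a hydrogen, C3 bears an acyl carbon, C6 bears a hydrogen and C7 bears a methyl group. The labels H8 and H6 mark ring hydrogens, H5 marks a hydrogen of the methyl group, and C2 marks the ester carbon. The step is the passage of two joined aromatic rings through one plane. The rings stay joined through C10-C4 throughout, and the turn swings C3 and C8 on one side against C6 and C7 on the other. No bond forms or breaks, and the start and end carry the same drawing. The drawing leaves several matters open. Which atoms meet as the rings pass through a common plane? How near do the ester carbon and the methyl group come to the atoms facing them? Does the bond C10-C4 stretch, and does the angle at C10 open? What energy does the passage cost, and do the end points differ? The source of both energies and geometries is OrbMol v2 (a neural network potential). In the flat form C3 lines up with C6, and C8 with C7. A second flat form, C3 beside C7, was left out. The remaining figures belong to the pairing just named, read in order at the three points of the path. The twist of one ring against the other goes from about 85° at the start to 0° in the transition state and to about 75° at the end. At the transition state the dihedral angle C3-C10-C4-C7 comes to 179°. At the start C10-C4 is 1.49 Å, at the saddle point 1.51 Å, at the end 1.49 Å. The angle C3-C10-C4 moves from 121° at the start to 125° at the transition state and to 121° at the end. Contacts come next, edge by edge. On the edge where C3 faces C6, the closest contact at the saddle point is C2···H6 at 2.05 Å. Where C8 passes C7, H8···H5 closes to 1.92 Å in the transition structure. The energies belong to these same three points. The measure is gas-phase electronic energy, from the starting minimum, unless noted. The passage carries a barrier of 15.0 kcal/mol in electronic energy and a barrier of 17.3 kcal/mol in free energy at 298 K, low modes after Grimme. The path was traced from a single initial conformer. End minus start comes to 0.5 kcal/mol in electronic energy, and the two count as level. The free energy of the step at 298 K comes to 0.4 kcal/mol. The potential approximates ωB97M-V/def2-TZVPD.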